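`C[C@@:1]12CC[C@@H:2]([CH:9]=[N:6]1)[N:7]=[N:5]2>>C[C:1]1=[N:6][CH:9]=[CH:2]CC1.[N:7]#[N:5]`

`COC(=O)O[C@@H]1C[C@@:1]2(C)[N:6]=[CH:9][C@@H:2]1[N:7]=[N:5]2>>COC(=O)O[C@@H]1C[C:1](C)=[N:6][CH:9]=[CH:2]1.[N:7]#[N:5]`

As drawn, from left to right, either reaction is a retro-Diels-Alder loss of dinitrogen from the bridged adduct of an azine and an alkene or allene.

Same in both, the hydrogen member and the methoxycarbonyloxy member alike: the reacting core. Each reactant is a bridged bicycle, two bridgehead carbons joined by three bridges of two atoms each. The bridgeheads are C1, which carries a methyl group, and C2, which carries one hydrogen. One bridge is the azo unit N5-N7, with N5 on C1 and N7 on C2. The second is the imine unit, with N6 on C1 and C9 on C2. The third is a saturated two-carbon bridge. Two bonds break: C1-N5 and N7-C2. No bond forms between atoms that started apart. C1-N6 rises to a double bond, C2-C9 rises to a double bond, C9-N6 drops to a single bond, and N5-N7 ends up as the triple bond of dinitrogen. Products: dinitrogen plus a six-membered ring holding one nitrogen and two double bonds, the methyl group still on C1.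

Now the changed group. In the hydrogen member, the saturated carbon bonded to C2 is a plain methylene. In the methoxycarbonyloxy member, that carbon carries the methoxycarbonyloxy group in place of one hydrogen. The group sits next to a reacting atom, on a carbon whose own bonds stay as drawn, and it remains there in the product ring.

For either member a barrier is the height above the reactant at its lowest located minimum; gaps of 1.0 kcal/mol or less are left uncalled; the energies at both levels rest on the geometries optimised at B3LYP-D3(BJ)/def2-SVP; every barrier below is an electronic energy in the gas phase.

The hydrogen member's barrier stands at 7.1 kcal/mol and the methoxycarbonyloxy member's at 6.2 kcal/mol at B3LYP-D3(BJ)/def2-SVP: the two lie 0.9 kcal/mol apart, too close to call.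

The barriers at ωB97M-V/def2-TZVP are 10.8 kcal/mol for the hydrogen member and 9.7 kcal/mol for the methoxycarbonyloxy member; between the two lies a gap of 1.1 kcal/mol, the methoxycarbonyloxy member being the lower.

The barriers move by +3.7 kcal/mol for the hydrogen member and by +3.5 kcal/mol for the methoxycarbonyloxy member between B3LYP-D3(BJ)/def2-SVP and ωB97M-V/def2-TZVP; the gap, the methoxycarbonyloxy member's barrier less the hydrogen member's, goes from -0.9 kcal/mol to -1.1 kcal/mol: a move of 0.2 kcal/mol.

Over 416 counted pairs, made of 385 reactions of this class, a barrier's move has a median size of 3.4 kcal/mol, a gap's move one of 0.2 kcal/mol, and eight of ten gaps move by no more than 0.4 kcal/mol; where the gap is called at B3LYP-D3(BJ)/def2-SVP, in 71 pairs, the order holds at ωB97M-V/def2-TZVP in 56, turns in none and is too close to call in 15; this pair is one of those counted.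

Where a further pair of the class comes in, what the gap is at B3LYP-D3(BJ)/def2-SVP serves as the estimate at ωB97M-V/def2-TZVP, and eight of ten stay within 0.4 kcal/mol of that; against a gap's 0.2 kcal/mol, a barrier's own median move is 3.4 kcal/mol: twice as much or more; these numbers are on the change of level alone, not on how true either level is.

For this pair the gap's move is 0.2 kcal/mol: within the 0.4 kcal/mol that covers eight cases of ten; too close to call at B3LYP-D3(BJ)/def2-SVP, the pair's order is called at ωB97M-V/def2-TZVP: the methoxycarbonyloxy member has the lower barrier.

How often such an estimate holds was counted on some computed cases of the class; for further cases it may hold less often.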